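I read the drawing: `c1(c(N)nc(nc1)-c1nn(Cc2c(F)cccc2)c2[n:8]cccc21)C#N.C(=C)[CH2:2][Br:5]>>c1(cnc(-c2nn(Cc3ccccc3F)c3[n+:8](cccc23)[CH2:2]C=C)nc1N)C#N.[Br-:5]`. I take the allyl bromide. C2 is a methylene carbon. It bears Br5 and is joined to the carbon-carbon double bond. Now the substrate. It holds a six-membered ring fused to a five-membered ring. N8 sits in the pyridine-type ring and carries no substituent in the reactant. One ring neighbour of N8 is a fusion carbon, and that carbon is bonded to the nitrogen bearing the fluorobenzyl group. The other neighbour of N8 bears only hydrogen. The five-membered ring also carries a pyrimidine ring with amino and cyano groups.

Next I compare the two sides. N8-C2 forms. C2-Br5 breaks. The product has a formal positive charge on N8, and Br5 is a bromide anion. That is all the drawing demands. The drawing shows an SN2 attack on an alkyl halide by the ring nitrogen of a pyridine-type ring.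

I have three questions about the saddle point. How long are the two changing bonds there? Do N8, C2 and Br5 line up? Which partner gives electrons?

I fix the two reference lengths. The optimised structures have C2-Br5 at 1.96 Å at the reactant end and N8-C2 at 1.49 Å at the path's end. Now the saddle point. It shows lengths of 1.90 Å for N8-C2 and 2.64 Å for C2-Br5 at the saddle point. For the line, the computed geometry has N8-C2-Br5 at 167° in the transition structure.

Lengths alone leave me short of a measure for each bond. How much of each bond is present at the saddle point? Bond orders (Wiberg) and charges are from GFN2-xTB. I note an N8-C2 bond order of 0.43 at the saddle and a C2-Br5 bond order of 0.36.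

On to the electrons. The substrate has given up charge at the saddle point, and the allyl bromide has taken up charge at the saddle point.

One question remains, and it is the height of this step. Behind both geometries and energies stands OrbMol v2 (a neural network potential). The scale is gas-phase free energy (298 K and 1 atm, Grimme's treatment of low modes), from the complex of the two partners, except where stated. For this step I write down a barrier of 38.9 kcal/mol. The path began from a single initial conformer. The potential mimics ωB97M-V/def2-TZVPD.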